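The forecaster could see two drawn molecules, the product they give and the list of bonds that change. It could see no energy, no length and no charge. As for the names, partner A is `Cl[C:6]1=[CH:2]C[CH:3]=[CH:1]1`, which bears C1, C2, C3 and C6, and partner B is `[CH2:7]=[CH:9]C#N`, which bears C7 and C9. Partner A is a five-membered carbon ring with two double bonds, a methylene group and a chlorine atom on C6. Partner B is an alkene whose C9 bears the cyano group, while C7 is its methylene end. In the product C2 is joined to C7 and C3 to C9, so a bicyclic skeleton results. Within partner A the double bonds C2-C6 and C1-C3 each drop to a single bond, and C6-C1 rises to a double bond. In partner B the double bond C7-C9 drops to a single bond. The reacting atoms form a ring of six atoms at the transition state, and the path treated is the exo one.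

From these drawings the forecaster reasoned that the cyano group would polarise the alkene and leave C7 as its more reactive carbon. It expected the bond to C7 to be the tighter of the two new bonds at the saddle point, and it expected the bond to the cyano-bearing C9 to stay longer. The forecaster thought that the chlorine next to C2 would disturb the ring only mildly. It reasoned that the chlorine should take some electron density out of the ring, so the climb should cost somewhat more than for the ring without chlorine. The forecaster judged that the bonding between the two molecules at the saddle point would be neither slight nor product-like, so it guessed a central transition state.

Now to the optimised saddle point, beginning with the methylene end of partner B. The structure there has C2-C7 at 2.06 Å at the transition state, and in the finished bicycle the same contact is C2-C7 at 1.56 Å at the product end of the path. On that distance, the blind forecast of 2.16 Å for C2-C7 at the transition state is 0.10 Å longer than the calculated value and counts as a hit. The other new bond goes to the carbon that carries the cyano group. Here the geometry shows C3-C9 at 2.45 Å, against C3-C9 at 1.58 Å at the product end of the path. The blind forecast of 2.40 Å for C3-C9 at the transition state is 0.05 Å shorter than the calculated value and counts as a hit.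

Lengths tell where the atoms stand; bond orders tell how much bonding is there. A word on definitions: charges are IAO charges and bond orders are Wiberg bond orders in the IAO basis, at B3LYP-D3(BJ)/def2-SVP. By this count, C2-C7 has made 47% of its change in bond order at the transition state, while C3-C9 has made 28% of its change in bond order. The bonds inside the two partners have also moved: the calculation finds C6-C1 with a bond order of 1.36 and C7-C9 with a bond order of 1.42. Some electron density has passed between the molecules as well, for partner A has given up 0.15 e of charge at the transition state. Over both new bonds, on average the two forming bonds stand at 37% of their change in bond order at the transition state. Regarding the place of the saddle point along the way, the blind forecast that the transition state would be central does not hold: this is an early transition state.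

What remains is the height of the climb. For everything that comes next, energies are given in electronic energy at ωB97M-V/def2-TZVP//B3LYP-D3(BJ)/def2-SVP in the gas phase, unless something else is named, and a barrier is counted from the separated molecules. The product side lies at a reaction energy in electronic energy between the separate, relaxed molecules of the two sides at ωB97M-V/def2-TZVP//B3LYP-D3(BJ)/def2-SVP in the gas phase that comes to -32.4 kcal/mol. The choice of method matters for the climb itself: on the same geometries one gets a barrier in electronic energy above the separated molecules at B3LYP-D3(BJ)/def2-SVP in the gas phase that comes to 7.6 kcal/mol. With another functional the result is a barrier in electronic energy above the separated molecules at ωB97X-D/def2-TZVP//B3LYP-D3(BJ)/def2-SVP in the gas phase that comes to 14.7 kcal/mol. The reference method of this account yields a barrier in electronic energy above the separated molecules at ωB97M-V/def2-TZVP//B3LYP-D3(BJ)/def2-SVP in the gas phase that comes to 13.4 kcal/mol. For this height, the blind forecast of 16.5 kcal/mol for the barrier in electronic energy above the separated molecules at ωB97M-V/def2-TZVP//B3LYP-D3(BJ)/def2-SVP in the gas phase lies 3.1 kcal/mol over the calculated value.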